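I start with the drawing. The phenoxy member is `C[N:9]([CH2:8][CH:6]=[CH2:2])[C:7](Oc1ccccc1)=[CH2:4]>>C/[N:9]=[C:7](\Oc1ccccc1)[CH2:4][CH2:2][CH:6]=[CH2:8]`. The 2-pyridyl member is `C[N:9]([CH2:8][CH:6]=[CH2:2])[C:7](c1ccccn1)=[CH2:4]>>C/[N:9]=[C:7](\c1ccccn1)[CH2:4][CH2:2][CH:6]=[CH2:8]`. In both, N9 carries a methyl group, C7 and the allyl chain that begins at C8. C7 carries the methylene end C4 by a double bond. The one change is the group on C7: a phenoxy group in one member, a 2-pyridyl group in the other. I place that group exactly. C7 makes and breaks no bond as drawn, and it is bonded to both C4 and N9. The group therefore sits next to the two atoms that matter on that side. The chain from C4 through C7, N9, C8 and C6 to C2 holds the six reacting atoms. C4-C2 forms and N9-C8 breaks. C7-N9 rises to a double bond and C4-C7 drops to a single bond. C8-C6 rises to a double bond and C6-C2 drops to a single bond.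

What would the group do? The forecaster reasoned that the phenoxy oxygen would push electron density onto C4. It reasoned that the same oxygen could take over the donation to C7 at the transition state. The forecaster expected the 2-pyridyl group to conjugate with the C4-C7 double bond in the reactant. It expected that conjugation to be partly interrupted at the transition state. It thought the 2-pyridyl group would withdraw density from C4. The forecaster concluded that the phenoxy member would have the lower barrier, and it guessed a definite gap between the two.

Now the barriers. The level is ωB97M-V/def2-TZVP//B3LYP-D3(BJ)/def2-SVP in the gas phase, the energies are given in electronic energy and a barrier is counted from the reactant at its lowest located minimum, unless something else is named. On the order of the pair, the blind forecast that the phenoxy member would have the lower barrier holds: the barrier in electronic energy above the reactant at its lowest located minimum at ωB97M-V/def2-TZVP//B3LYP-D3(BJ)/def2-SVP in the gas phase for the phenoxy member, 36.9 kcal/mol, is lower than that for the 2-pyridyl member, 38.5 kcal/mol. The blind forecast of 3.0 kcal/mol for the gap by which the phenoxy member would lie below the other, both barriers taken in electronic energy above the reactant at its lowest located minimum at ωB97M-V/def2-TZVP//B3LYP-D3(BJ)/def2-SVP in the gas phase, came out 1.4 kcal/mol too large, which counts as a hit. Back to the one change on C7: the barrier in electronic energy above the reactant at its lowest located minimum at ωB97M-V/def2-TZVP//B3LYP-D3(BJ)/def2-SVP in the gas phase of the phenoxy member lies 1.6 kcal/mol below that of the 2-pyridyl member. I look at the same pair at the level of the geometries. The barrier in electronic energy above the reactant at its lowest located minimum at B3LYP-D3(BJ)/def2-SVP in the gas phase for the phenoxy member, 32.8 kcal/mol, is lower than that for the 2-pyridyl member, 34.1 kcal/mol.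

Next I open the transition states. Bond orders are Wiberg bond orders in the IAO basis and charges are IAO charges, at B3LYP-D3(BJ)/def2-SVP. The transition state is central in both members. C7 is bonded to C4. The next bond to ask about is C4-C2. C7 is also bonded to N9. That brings in N9-C8. I take the two bonds as a pair. At the transition state of the 2-pyridyl member, N9-C8 and C4-C2 are about equally far along. Across the members, the two members are about the same in the share of its change in bond order that C4-C2 has made, the share of its change in bond order that N9-C8 has made, the charge on N9, the charge on C8 and the charge on C2, all at the transition state.

Where does the step end? The reaction energy in electronic energy between the reactant and the product, each at its lowest located minimum at ωB97M-V/def2-TZVP//B3LYP-D3(BJ)/def2-SVP in the gas phase for the 2-pyridyl member, -6.6 kcal/mol, is higher than that for the phenoxy member, -12.0 kcal/mol.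

One atom is left for me to check: C4, which gains the new bond. The charge on C4 at the transition state of the phenoxy member, -0.34 e, is more negative than that at the transition state of the 2-pyridyl member, -0.29 e. Does the charge on C4 go along with the barrier in this pair?

In this pair the lower barrier in electronic energy above the reactant at its lowest located minimum at ωB97M-V/def2-TZVP//B3LYP-D3(BJ)/def2-SVP in the gas phase goes with the more negative charge on C4 at the transition state.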